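How high is the barrier to turning the amide in this molecule? Here is the drawing: `[CH2:7]([N:3]([CH2:1][CH3:6])[C:5](=[O:4])[C:2](OC1=C(C(OC12CCCC2)=O)c1c(C)cc(cc1C)C)=O)C`. The axis to watch is C5-N3. C5 carries the carbonyl oxygen O4 and is bonded to C2, the ester carbonyl carbon, whose other oxygen leads to the butenolide ring with its mesityl group and spiro cyclopentane. N3 bears two ethyl groups, one through C1 and one through C7. The motion is a rotation about the carbon-nitrogen bond of a tertiary amide. The drawing makes C1 and C7 equivalent: the two ends differ only in how the rest is folded. A neural network potential named OrbMol v2 provided both geometries and energies.

The forecaster saw the drawing, the kind of step and a note on the starting form, and no number. It reasoned that the turn merely swapped the two ethyl groups between the site near O4 and the site near C2, with the mesityl group and the spiro ring too far off to feel it, and it put the end almost level with the start, a shade above. It traced the barrier to the lost donation from nitrogen into the C5-O4 carbonyl, and judged that the electron-poor carbonyl at C2 strengthened that donation somewhat. Against this it weighed a strained start, with the ethyl group near C2 pressing on the ester carbonyl and holding the two carbonyls roughly perpendicular, a strain that rotation relieved. It also reckoned that the gas phase, with nothing around the molecule to support a polar amide, brought the barrier down. The ethyl groups passing the carbonyls added little at the saddle, it thought, as nitrogen there turned pyramidal and pointed its lone pair away from the carbonyl. It settled on a moderate barrier, with C5-N3 stretching to almost a single bond at the saddle.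

Here is how the calculation came out. The measure is gas-phase electronic energy, from the first minimum. The path crosses a saddle point 18.3 kcal/mol above the start, with 20.4 kcal/mol for the reverse step. The path was traced from one starting conformer. On the barrier the forecaster offered 15.5 kcal/mol, which is 2.8 kcal/mol too low. The second minimum sits 2.1 kcal/mol below the first. On the end minus the start the forecaster gave 0.2 kcal/mol, which is 2.3 kcal/mol too high. OrbMol v2 approximates ωB97M-V/def2-TZVPD.

Now follow the axis itself. C5-N3 passes from 1.34 Å in the first minimum to 1.41 Å in the transition structure and to 1.34 Å in the second minimum. On the axis at the saddle point the forecaster named 1.45 Å, which is 0.04 Å too long. The angle sum at N3 moves from 360° through about 340° at the transition state to 360°. C5-O4 is 1.22 Å in the first minimum, 1.20 Å in the transition state and 1.22 Å in the second minimum.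

Next come the atoms around the axis. In the first minimum the torsion O4-C5-N3-C1 is about 0°, at the saddle point 66°, in the second minimum about 175°. The dihedral angle O4-C5-N3-C7 reads -66° at the saddle, against about 180° in the first minimum and about 0° in the second minimum. C1 and C7 trade places: C1 is on the side of O4 in the first minimum, C7 in the second minimum. At the saddle point C1 and C7 straddle the carbonyl plane and lean toward O4. The group joined through C1-N3 turns as well: at the saddle point the torsion angle C6-C1-N3-C7 comes to -167°; it is about -90° in the first minimum and about 105° in the second minimum. A turn about C5-C2 comes with the motion. Only one of the two paths over the top was calculated.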